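The bonds that change can be read from the drawn reaction, `C[N-:1][N+:6]#[C:3]c1cccc(C#N)c1.FC(F)(F)[C:7]#[N:2]>>C[n:1]1[n:6][c:3](-c2cccc(C#N)c2)[n:2][c:7]1C(F)(F)F`: C3-N2 forms and N1-C7 forms. No bond in the drawing breaks outright. C3-N6 and N2-C7 are both drawn triple on the left and sit as ring bonds on the right. As drawn, from left to right, this step is a 1,3-dipolar cycloaddition of a nitrile imine to a cyano group. Partner A is `C[N-:1][N+:6]#[C:3]c1cccc(C#N)c1`, which bears N1, C3 and N6, and partner B is `[N:2]#[C:7]C(F)(F)F`, which bears N2 and C7.

In partner A, N6 stands in the middle of a three-atom chain, between N1 and C3, and as drawn N1 holds the formal negative charge and N6 the formal positive one. N1 carries a methyl group, and C3 carries a benzene ring with its own cyano group, which stays as drawn through the step. In partner B, C7 carries the trifluoromethyl group. The two ends of the chain each pick up one atom of partner B, N1 going to C7 and C3 going to N2, and that closes a ring. The product, `Cn1nc(-c2cccc(C#N)c2)nc1C(F)(F)F`, holds a five-membered ring.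

How close have the new partners come at the saddle point, and how much of the bonding has changed there? Which partner hands charge to the other? How high is the climb, and where does the step end?

The optimised saddle point has a single imaginary frequency of 224i cm-1, and it holds the two partners with lengths of 2.37 Å for C3-N2 and 2.16 Å for N1-C7 at the transition state. The finished ring has C3-N2 measuring 1.36 Å at the product end of the path and N1-C7 measuring 1.36 Å. Bond orders are Wiberg bond orders in the IAO basis and charges are IAO charges, at B3LYP-D3(BJ)/def2-SVP. In those terms the saddle point has C3-N2 with a bond order of 0.17 at the transition state and N1-C7 with a bond order of 0.25. The two bonds drawn triple show C3-N6 with a bond order of 2.13 and N2-C7 with a bond order of 2.64. How much of the whole change is that? The two forming bonds have made 15% of their change in bond order on average, and the saddle point is early. Between the two new bonds the calculation reports a synchronicity of 0.83 at the transition state, and along the path the bonds change in one stage.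

Now the direction of charge. Partner A has given up 0.17 e of charge at the transition state, and partner B has taken up 0.17 e of charge at the transition state. On the orbital side, the gap from the HOMO of partner B to the LUMO of partner A at B3LYP-D3(BJ)/def2-SVP, 8.6 eV, is larger than the gap from the HOMO of partner A to the LUMO of partner B at B3LYP-D3(BJ)/def2-SVP, 5.3 eV.

That leaves the energy. The setting, unless another is named: free energy (harmonic, 1 atm), M06-2X/def2-TZVP//B3LYP-D3(BJ)/def2-SVP, the gas phase, with a barrier measured from the complex of the two partners. The climb to the saddle point comes out as a barrier that comes to 10.2 kcal/mol in free energy (harmonic, 1 atm) above the complex of the two partners at M06-2X/def2-TZVP//B3LYP-D3(BJ)/def2-SVP in the gas phase. The step ends with a reaction energy that comes to -80.4 kcal/mol in free energy (harmonic, 1 atm) between the minima at the two ends of the path at M06-2X/def2-TZVP//B3LYP-D3(BJ)/def2-SVP in the gas phase.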